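`C[C:2](C)=[S+:9][O-:4].FC(F)[C:1]#[CH:8]>>C[C:2]1(C)[S:9][O:4][C:1](C(F)F)=[CH:8]1`

`C[C:2](C)=[S+:9][O-:4].O=[N+]([O-])c1ccc([C:1]#[CH:8])cc1>>C[C:2]1(C)[S:9][O:4][C:1](c2ccc([N+](=O)[O-])cc2)=[CH:8]1`

The pair shown is made of two reactions of a single class: from left to right as drawn, a 1,3-dipolar cycloaddition of a sulfine (a thiocarbonyl oxide) to an alkyne each time.

Same in both: the difluoromethyl member and the 4-nitrophenyl member start from one and the same sulfine, with C2 carrying two methyl groups and double-bonded to S9, and S9 carrying O4. S9 has a formal plus charge, O4 a formal minus charge. The partner on the left-hand side is an alkyne, C1 triple-bonded to C8, with a hydrogen on C8. The right-hand side of each member is a single neutral molecule with a five-membered ring; in ring order the atoms are C2, S9, O4, C1, C8.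

Two bonds are new on the right-hand side: C2-C8 forms and O4-C1 forms. Nothing drawn on the left-hand side is cut outright. C2-S9 drops to a single bond, C8-C1 is a triple bond on the left-hand side and a double bond in the ring, and the formal charges on S9 and O4 are gone.

The one thing changed is the group on C1. In the difluoromethyl member it is a difluoromethyl group, bonded to C1 through its carbon, which bears two fluorines and a hydrogen. In the 4-nitrophenyl member it is a benzene ring bonded to C1 through one ring carbon, with a nitro group on the ring carbon opposite. Either group stands directly on C1, an atom whose bonds change: the alkyne carbon on the left-hand side, the ring carbon bonded to O4 on the right-hand side. The nitro group itself stands further off, across the benzene ring from C1.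

Neither the level nor the medium changes: each number is a reaction energy at B3LYP-D3(BJ)/def2-SVP in the gas phase; both reaction energies are defined alike: the difference between the separate, relaxed molecules of the two sides, with the left-hand side subtracted; lower means more negative or less positive, and a lower member is named only where the two differ by more than 1.0 kcal/mol; the four numbers rest on the structures optimised at B3LYP-D3(BJ)/def2-SVP, on which the harmonic frequencies are computed at the same level; the zero-point-corrected energy of a molecule is its electronic energy together with what its harmonic vibrations hold at absolute zero.

In electronic energy the reaction energy of the difluoromethyl member is -63.0 kcal/mol and that of the 4-nitrophenyl member -60.3 kcal/mol; the two differ by 2.7 kcal/mol, with the difluoromethyl member the lower.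

The difluoromethyl member has a reaction energy of -58.8 kcal/mol in the zero-point-corrected energy, the 4-nitrophenyl member one of -56.3 kcal/mol; the difluoromethyl member's reaction energy is the lower of the two, by 2.5 kcal/mol.

On paper, the 4-nitrophenyl member's reaction forwards and the difluoromethyl member's backwards add up to an exchange, whose energy is the 4-nitrophenyl member's reaction energy less the difluoromethyl member's.

The difluoromethyl member's reaction energy shifts by +4.2 kcal/mol between electronic energy and the zero-point-corrected energy; the 4-nitrophenyl member's shifts by +4.0 kcal/mol; that takes the difference from +2.7 kcal/mol to +2.5 kcal/mol: a change of 0.2 kcal/mol.

In this class, where 566 pairs of 461 reactions are counted, 0.2 kcal/mol is the median size of a difference's change, 4.3 kcal/mol that of a reaction energy's shift; in eight pairs out of ten the change is 0.3 kcal/mol or less; 435 pairs can be ranked in electronic energy, and in the zero-point-corrected energy the ranking is unchanged in 422, reversed in none and lost, as too close, in 13; this pair was itself counted.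

For one more pair from the class, the difference in electronic energy is kept as the estimate in the zero-point-corrected energy, with 0.3 kcal/mol either way covering eight cases out of ten; in 422 of the 435 ranked pairs the lower member stays the same; the 0.2 kcal/mol of a difference compares with 4.3 kcal/mol for a reaction energy on its own: at least double; the counts compare one setting with the other and give no verdict on the harmonic treatment.

The rule, applied to this pair, misses by 0.2 kcal/mol, within the 0.3 kcal/mol allowed; in electronic energy as in the zero-point-corrected energy, the lower reaction energy belongs to the difluoromethyl member.

How often such an estimate holds was counted on some computed cases of the class; for further cases it may hold less often.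

The def2-SVP basis is too small for the bonds of oxidised sulfur. The electronic reaction energies are better taken from ωB97M-V/def2-TZVP, which on the same geometries gives -51.5 kcal/mol for the difluoromethyl member and -49.0 kcal/mol for the 4-nitrophenyl member.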